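`CC[CH:2]=[N+:4]=[N-:6].COC[C:8]#[CH:1]>>CC[C@H:2]1[N:4]=[N:6][CH:1]=[C:8]1COC`

`[CH2:2]=[N+:4]=[N-:6].COC[C:8]#[CH:1]>>COC[C:8]1=[CH:1][N:6]=[N:4][CH2:2]1`

The pair shown is made of two reactions of a single class: each time, from left to right as drawn, a 1,3-dipolar cycloaddition of a diazo compound to an alkyne.

Both the ethyl member and the hydrogen member have one and the same alkyne on the left-hand side, in which C1 bears a hydrogen and C8 bears a methoxymethyl group. Its partner on that side is a diazo compound with the chain C2, N4, N6, formally positive at N4 and formally negative at N6. The right-hand side of each reaction is a single neutral molecule, a five-membered ring of C2, N4, N6, C1 and C8. Two bonds form that the left-hand side lacks: C2-C8 and N6-C1. No connection between these atoms is gone. C2-N4, a double bond on the left-hand side, drops to a single bond, and C8-C1, a triple bond there, drops to a double bond. The one group that is changed stands on C2, an atom whose bonds change. In the ethyl member, C2 carries an ethyl group and one hydrogen on the left-hand side and keeps both in the ring on the right-hand side. In the hydrogen member, a hydrogen stands in place of that ethyl group on C2, on both sides.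

A reaction energy is, for both members, the difference between the separate, relaxed molecules of the two sides, left-hand side subtracted from right-hand side; structures are not part of the comparison: reactants and products are those optimised at B3LYP-D3(BJ)/def2-SVP for both levels; neither the kind of energy nor the medium changes: each number is an electronic reaction energy in the gas phase; a difference of 1.0 kcal/mol or less is too close to call; above that, the lower reaction energy is the more negative or less positive one.

The reaction energies at M06-2X/def2-TZVP are -55.5 kcal/mol (the ethyl member) and -52.9 kcal/mol (the hydrogen member); the difference comes to 2.6 kcal/mol, and the lower value belongs to the ethyl member.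

At ωB97M-V/def2-TZVP the reaction energy of the ethyl member is -60.3 kcal/mol and that of the hydrogen member -57.3 kcal/mol: the ethyl member is lower in reaction energy by 3.0 kcal/mol.

The hydrogen member's reaction energy less the ethyl member's equals the energy of an exchange on paper, in which the hydrogen member's reaction runs forwards and the ethyl member's backwards.

The shifts from M06-2X/def2-TZVP to ωB97M-V/def2-TZVP are -4.8 kcal/mol (the ethyl member) and -4.4 kcal/mol (the hydrogen member): the difference goes from +2.6 kcal/mol to +3.0 kcal/mol, a change of 0.4 kcal/mol.

Within the class (566 counted pairs from 491 reactions), 0.4 kcal/mol is the median size of a difference's change, 5.2 kcal/mol that of a reaction energy's shift; in eight pairs out of ten the change is 0.7 kcal/mol or less; ranking is possible at M06-2X/def2-TZVP for 446 pairs: at ωB97M-V/def2-TZVP the ranking comes out the same in 436, opposite in none, too close to call in 10; the pairs counted for the class include this pair.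

Given a further pair from this class, the difference at M06-2X/def2-TZVP serves as the estimate at ωB97M-V/def2-TZVP, to within 0.7 kcal/mol eight times out of ten; the ranking is kept in 436 of 446 ranked pairs; one reaction energy alone shifts by 5.2 kcal/mol in the median, at least double the 0.4 kcal/mol of a difference; agreement between the two settings is counted; the accuracy of either level is a separate matter.

Carried over unchanged, this pair's difference would be off by 0.4 kcal/mol, within the 0.7 kcal/mol allowed; at M06-2X/def2-TZVP as at ωB97M-V/def2-TZVP, the lower reaction energy belongs to the ethyl member.

How often such an estimate holds was counted on some computed cases of the class; for further cases it may hold less often.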